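`Fc1cc(F)cc([C:3]#[N+:1][CH2-:2])c1.Fc1cc(F)cc([C:8]#[N:7])c1`

Two bonds have to be made here, C3-C8 and C2-N7, and none has to be broken outright, as you can read off the reaction as drawn: `Fc1cc(F)cc([C:3]#[N+:1][CH2-:2])c1.Fc1cc(F)cc([C:8]#[N:7])c1>>Fc1cc(F)cc([C:3]2=[N:1][CH2:2][N:7]=[C:8]2c2cc(F)cc(F)c2)c1`. As drawn, from left to right, this step is a 1,3-dipolar cycloaddition of a nitrile ylide to a cyano group. Let us take the left-hand side one partner at a time. The first is `Fc1cc(F)cc([C:3]#[N+:1][CH2-:2])c1`. C3 carries a phenyl ring with two fluorine atoms and is triply bonded to N1, which bears a formal plus charge. N1 is singly bonded to C2, a methylene end with a formal minus charge. Which ends of this partner react? C3 and C2, the two atoms flanking N1. The second partner is `Fc1cc(F)cc([C:8]#[N:7])c1`. It has the same kind of ring on C8, and C8-N7 is its cyano group, drawn triple.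

Now the right-hand side: `Fc1cc(F)cc([C:3]2=[N:1][CH2:2][N:7]=[C:8]2c2cc(F)cc(F)c2)c1`. What do you see there? A five-membered ring, and no formal charges. Walk round it and you meet C3, N1, C2, N7 and C8, then C3 again. Which atoms have been joined? C3 to C8, and C2 to N7. C2 sits between N1 and N7 in that ring, and C3 and C8 each keep their phenyl ring. And C8-N7? It stays in the ring, drawn as a double bond, and C3-N1 likewise drops from triple to double. The fluorine atoms and their rings gain and lose no bond as drawn. Count the atoms and you see that nothing is lost: every atom on the left stands on the right. The step is a joining of two molecules into one.

Two conventions come now: unless something else is named, barriers are counted from the complex of the two partners and given in electronic energy, in the gas phase, at B3LYP-D3(BJ)/def2-SVP, and bond orders are Wiberg bond orders in the IAO basis. The path has a single stage. Where does the transition state lie? The transition state lies at 38% of the stretch of the path in which the bonds change. Keep your eye on C3-C8 and C2-N7 at that point: 38% of the way along the stretch of the path in which the bonds change, the electronic energy at B3LYP-D3(BJ)/def2-SVP in the gas phase lies 14.5 kcal/mol above the complex of the two partners; C3-C8 measures 2.25 Å (bond order 0.27), C2-N7 measures 2.36 Å (0.23). How high is the barrier? The climb comes out as a barrier of 14.5 kcal/mol at B3LYP-D3(BJ)/def2-SVP in the gas phase, in electronic energy, above the complex of the two partners. Beside it stands a barrier of 15.1 kcal/mol at ωB97M-V/def2-TZVP//B3LYP-D3(BJ)/def2-SVP in the gas phase, in electronic energy, above the complex of the two partners. How far have the bond changes come at the transition state? Judged by how far the bond changes have come at the transition state, 24% on average (under 40% early, over 60% late), the transition state is early; the per cent of the stretch says where it lies on the way, which is another measure.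

Look once more at C3-C8 and C2-N7: 77% of the way along the stretch of the path in which the bonds change, the electronic energy at B3LYP-D3(BJ)/def2-SVP in the gas phase lies 10.6 kcal/mol below the complex of the two partners; C3-C8 measures 1.81 Å (bond order 0.77), C2-N7 measures 1.83 Å (0.77). Mind you, the point at 77% of that stretch is not the path's end: its energy stands 39.9 kcal/mol above the minimum at the product end of the path. The calculation gives a reaction energy of -50.5 kcal/mol at B3LYP-D3(BJ)/def2-SVP in the gas phase, in electronic energy, between the minima at the two ends of the path.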